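How high is the barrier of the step `n1c2c(c(cc1C)C)nc(n2Cc1ccc2c(c1)CCN2[CH:7][c:5]1ccccc1)CC.C([CH:8]=[CH2:3])(=O)OC>>n1c2c(nc(C)cc2C)n(c1CC)Cc1ccc2c(c1)CCN2[C@@H:7]([c:5]1ccccc1)[CH2:3][CH:8]C(=O)OC`, and how long is C7-C3 at the transition state?

The forecaster thought that the radical at C7 would be strongly delocalised into the phenyl ring and onto the nitrogen lone pair. It reasoned that addition would lose this stabilisation, so the driving force should be moderate.

The step is an addition of a carbon radical to an alkene that carries an acceptor group.

As drawn, C7 of the substrate carries the ring nitrogen and the phenyl ring through C5. In the methyl acrylate, C3 is the terminal methylene carbon and C8 bears the ester group. The new bond C7-C3 forms, C3-C8 becomes a single bond, and the product carries its radical centre at C8.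

The forecaster argued that the nitrogen would make the radical electron-rich, while the acrylate would be electron-poor. It reasoned that partial charge transfer from the radical to the alkene should bring the barrier noticeably below that of a plain benzylic radical. It judged that sharing of the lone pair with the indoline arene would temper this polar help somewhat. C7 would also have to begin to pyramidalise. The forecaster expected contacts between the acrylate and the large aromatic substrate to be partly given up at the saddle point, and this should add a little to the barrier. The forecaster inferred a length for the forming C7-C3 bond from the same driving force and polar matching.

The measure is gas-phase electronic energy, from the complex of the two partners. The origin of both energies and geometries is OrbMol v2, a neural network potential.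

This step has a reaction energy of -10.1 kcal/mol, from start to end of the path. For the height of the transition state, the computation gives a barrier of 9.0 kcal/mol. The blind guess of 10.0 kcal/mol for the barrier proved 1.0 kcal/mol too high. Just one starting arrangement and conformer of the partners was followed.

Now the bonds. The reactant side has C3-C8 of length 1.32 Å at the reactant end beside C7-C5 measuring 1.42 Å at the path's reactant end. The product side has C7-C3 measuring 1.56 Å at the product end of the path, C3-C8 measuring 1.48 Å at the path's product end and C7-C5 measuring 1.52 Å at the product end. The optimised saddle point shows C3-C8 at 1.37 Å at the transition state beside a C7-C5 distance of 1.47 Å in the transition state. For the forming bond, the same structure has C7-C3 measuring 2.16 Å at the transition state. The guess of 2.27 Å for C7-C3 was 0.11 Å too long. The potential approximates ωB97M-V/def2-TZVPD.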